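`C[C:5](=[C:7]=O)/[C:9](C)=[CH:6]/N`

Four atoms carry every change in this step: C5, C7, C9 and C6, and at the saddle point they form a ring of four atoms. What do the drawn structures say about them? The reactant is `C[C:5](=[C:7]=O)/[C:9](C)=[CH:6]/N`. In it C7 is the carbon bound to oxygen by a double bond and to C5 by another. C5 bears a methyl group and is joined to C9, which bears a methyl group of its own. C9 is joined by a double bond to C6, the carbon that bears the amino group. The product is `C[C:5]1=[C:9](C)[C@H:6](N)[C:7]1=O`. There C6 and C7 are bonded to each other, so the open chain has closed on itself. C6-C7 forms. C5-C7 drops to a single bond. C5-C9 rises to a double bond. C9-C6 drops to a single bond. The carbon-oxygen double bond at C7 is drawn in both structures.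

What has to be known before any height can be quoted? A barrier is a number with a convention attached, and the convention has to be stated: barriers are counted from the minimum at the reactant end of the path; unless something else is named they are given in electronic energy, in the gas phase, at B3LYP-D3(BJ)/def2-SVP. That is also the level at which the saddle point and the minima on both sides were optimised; every other level is a single point on those geometries.

Two questions are then open. How high is the climb to the saddle point at each of the levels? And by how much does the number move when the level is changed?

To the heights: the calculation gives that on the geometries optimised at B3LYP-D3(BJ)/def2-SVP, the saddle point's and those of the minima on both sides, the barrier in electronic energy above the minimum at the reactant end of the path in the gas phase comes to 22.5 kcal/mol at B3LYP/def2-SVP, 25.4 kcal/mol at M06-2X/def2-TZVP, 23.9 kcal/mol at ωB97M-V/def2-TZVP and 22.6 kcal/mol at B3LYP-D3(BJ)/def2-SVP.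

What lies at the other end of the path? With the plain functional the calculation gives a reaction energy of -0.4 kcal/mol in electronic energy between the minima at the two ends of the path at B3LYP/def2-SVP//B3LYP-D3(BJ)/def2-SVP in the gas phase. At the geometry's own level it gives a reaction energy of 0.2 kcal/mol in electronic energy between the minima at the two ends of the path at B3LYP-D3(BJ)/def2-SVP in the gas phase. Next comes a reaction energy of -0.2 kcal/mol in electronic energy between the minima at the two ends of the path at M06-2X/def2-TZVP//B3LYP-D3(BJ)/def2-SVP in the gas phase. Then comes a reaction energy of -2.9 kcal/mol in electronic energy between the minima at the two ends of the path at ωB97M-V/def2-TZVP//B3LYP-D3(BJ)/def2-SVP in the gas phase.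

Now the shifts of the barrier, level by level in the same order. According to the calculation, going from B3LYP-D3(BJ)/def2-SVP to B3LYP/def2-SVP//B3LYP-D3(BJ)/def2-SVP, in electronic energy in the gas phase, moves the barrier, counted from the minimum at the reactant end of the path, by 0.1 kcal/mol, which counts as about the same. For the next functional, going from B3LYP-D3(BJ)/def2-SVP to M06-2X/def2-TZVP//B3LYP-D3(BJ)/def2-SVP, in electronic energy in the gas phase, raises the barrier, counted from the minimum at the reactant end of the path, by 2.8 kcal/mol. For the remaining one, going from B3LYP-D3(BJ)/def2-SVP to ωB97M-V/def2-TZVP//B3LYP-D3(BJ)/def2-SVP, in electronic energy in the gas phase, raises the barrier, counted from the minimum at the reactant end of the path, by 1.3 kcal/mol.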